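`CC(=O)/[CH:3]=[N+:6](/C)[O-:1].CO[CH:9]=[CH2:7]`

Two new single bonds have to be made: C3-C9 forms between the carbon of `CC(=O)/[CH:3]=[N+:6](/C)[O-:1]` and the methoxy-bearing carbon of `CO[CH:9]=[CH2:7]`, and O1-C7 forms between the negatively charged oxygen and the methylene end of the alkene. In the drawn structures C3-N6 drops to a single bond, and C9-C7 drops to a single bond as well. No bond of either reactant is broken outright, so the two molecules are joined into one product, `CO[C@H:9]1[C@@H:3](C(C)=O)[N:6](C)[O:1][CH2:7]1`. In that product the acetyl group stands on C3 and the methoxy group on the neighbouring C9, while the methylene carbon C7 is bound to O1. At the saddle point the reacting atoms O1, N6, C3, C9 and C7 form a ring of five atoms, in the exo arrangement, with the acetyl-bearing partner s-trans. The saddle point and the minima on both sides were optimised at B3LYP-D3(BJ)/def2-SVP in the gas phase; every other level named below is a single point on those structures.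

How high does the saddle point lie above the two separate molecules, and how far does that number depend on the level that evaluates it? A convention is needed for this: unless something else is named, an energy here is an electronic energy at B3LYP-D3(BJ)/def2-SVP in the gas phase, and a barrier is counted from the separated molecules. At the geometry's own level the calculation finds a 13.4 kcal/mol barrier in electronic energy above the separated molecules at B3LYP-D3(BJ)/def2-SVP in the gas phase. The product side is described by a reaction energy in electronic energy between the separate, relaxed molecules of the two sides at B3LYP-D3(BJ)/def2-SVP in the gas phase that comes to -22.7 kcal/mol.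

What does the second level with the same functional name give? The single points yield a 22.0 kcal/mol barrier in electronic energy above the separated molecules at B3LYP/6-31G(d)//B3LYP-D3(BJ)/def2-SVP in the gas phase. Measured against the geometry's own level, in electronic energy in the gas phase, the change from B3LYP-D3(BJ)/def2-SVP to B3LYP/6-31G(d)//B3LYP-D3(BJ)/def2-SVP raises the barrier, counted from the separated molecules, by 8.5 kcal/mol. For the product this level has a reaction energy in electronic energy between the separate, relaxed molecules of the two sides at B3LYP/6-31G(d)//B3LYP-D3(BJ)/def2-SVP in the gas phase that comes to -17.1 kcal/mol.

The remaining level keeps the basis set of the optimisation. Its single points come out with a 12.7 kcal/mol barrier in electronic energy above the separated molecules at PBE0-D3(BJ)/def2-SVP//B3LYP-D3(BJ)/def2-SVP in the gas phase, and for the product with a reaction energy in electronic energy between the separate, relaxed molecules of the two sides at PBE0-D3(BJ)/def2-SVP//B3LYP-D3(BJ)/def2-SVP in the gas phase that comes to -29.4 kcal/mol. As for the shift, in electronic energy in the gas phase, the change from B3LYP-D3(BJ)/def2-SVP to PBE0-D3(BJ)/def2-SVP//B3LYP-D3(BJ)/def2-SVP moves the barrier, counted from the separated molecules, by 0.8 kcal/mol, which counts as about the same.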